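Which bonds have to be made and broken in `FC(F)(F)/[N:1]=[CH:5]/[O:3][c:4]1ccccc1>>FC(F)(F)[N:1]([CH:5]=[O:3])[c:4]1ccccc1`? As drawn, from left to right, this step is a Chapman rearrangement. The bond C4-N1 has to be made and the bond C4-O3 has to be broken. The reactant is a formimidate and the product, its isomer, a formamide; both are neutral. In the reactant the atoms run as a chain C4, O3, C5, N1, so the two ends of the new bond are joined through O3 and C5. C4 is a carbon of the unsubstituted phenyl ring, and it passes from O3 to N1. N1 starts with two partners, C5 by a double bond and the carbon of the trifluoromethyl group by a single bond; it ends with three, C4 being the new one. C5 carries one hydrogen and stands between O3 and N1. O3 starts with two partners and ends with C5 alone. O3-C5 rises to a double bond, and C5-N1 drops to a single bond. In the product C5 is a formyl carbon, with O3 as its carbonyl oxygen. Every barrier is taken from the reactant at its lowest located minimum; a solvent model enters by single points alone, on the geometries optimised in the gas phase; the level is B3LYP-D3(BJ)/def2-SVP throughout, and the kind of energy is electronic. In the gas phase this step's barrier is 48.6 kcal/mol; in a conductor-like polarizable continuum model of toluene it is 48.3 kcal/mol, a shift of -0.3 kcal/mol with the change of medium. Across the 151 steps counted in this class, the median of the shifts is -1.1 kcal/mol, and -1.9 kcal/mol to -0.6 kcal/mol is the span of eight in ten; this step belongs to those counted and lies above that span. If a further step of this class is in question, take 1.1 kcal/mol off the value in the gas phase, and the result estimates that step's barrier in the conductor-like model of toluene, plus or minus 0.8 kcal/mol (so far does the span reach from its median); the margin takes up the spread of the shift: how near a continuum model comes to a real solvent is another matter; with 0.8 kcal/mol of margin on 1.1 kcal/mol, eight cases of ten share the sign of the shift, while its size runs from -1.9 kcal/mol to -0.6 kcal/mol. Carried out on this step, the rule gives 48.6 kcal/mol less 1.1 kcal/mol, that is 47.5 kcal/mol, while the conductor-like model of toluene gives 48.3 kcal/mol; the gap, 0.8 kcal/mol, lies inside the margin; with nothing taken off the gap would be 0.3 kcal/mol: on this step the rule does worse than leaving the barrier as it is; the margin goes by the span's longer side, so a step past the end that lies nearer the median may still be inside it.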